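`C[O:7][C:4]Cc1ccc(Cl)cc1.C[SiH3:9]`

The forecaster thought at once of a divalent carbon at C4, with a filled lone pair and an empty p orbital. The step as drawn is `C[O:7][C:4]Cc1ccc(Cl)cc1.C[SiH3:9]>>C[O:7][C@@H:4](Cc1ccc(Cl)cc1)[SiH2:9]C`. The step drawn here, read from left to right, is an insertion of a singlet carbene into the Si-H bond of a hydrosilane. Partner A is `C[O:7][C:4]Cc1ccc(Cl)cc1`, which bears C4 and O7, and partner B is `C[SiH3:9]`, which bears H9 and Si9. C4 bears the methoxy group through O7 and the chlorobenzyl group through its methylene carbon, and Si9 bears a methyl group beside its hydrogens. Two bonds form, C4-Si9 and C4-H9, and one breaks, Si9-H9.

The forecaster reasoned that the lone pair on O7 would donate into the empty orbital of C4. That donation should make the carbene less electrophilic, and the forecaster argued that it would raise the barrier. The forecaster judged the silicon-hydrogen bond to be weak and polarised toward hydrogen. H9 should therefore be pulled toward the empty orbital first, as a hydride-like partner. C4-H9 would then be the advanced bond at the saddle point, and C4-Si9 should have hardly begun. Silicon would swing round to the carbene lone pair only afterwards. The forecaster pictured H9 lying between C4 and Si9, with C4-Si9 still long. The forecaster argued that the weak bond would keep the barrier moderate, while the oxygen donation would keep it from vanishing. Insertion was expected to release much energy, and the forecaster concluded that the transition state should be early.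

The calculation starts from the frontier orbitals of the two partners, where the gap from the HOMO of partner B to the LUMO of partner A at B3LYP-D3(BJ)/def2-SVP, 8.0 eV, is larger than the gap from the HOMO of partner A to the LUMO of partner B at B3LYP-D3(BJ)/def2-SVP, 6.6 eV. Energies need a convention: barriers are counted from the complex of the two partners; unless something else is named they are given in free energy (harmonic, 1 atm), in the gas phase, at ωB97M-V/def2-TZVP//B3LYP-D3(BJ)/def2-SVP. The calculation assigns the step a -52.6 kcal/mol reaction energy in free energy (harmonic, 1 atm) between the minima at the two ends of the path at ωB97M-V/def2-TZVP//B3LYP-D3(BJ)/def2-SVP in the gas phase. Keeping the structures of the saddle point and of the minima on both sides as B3LYP-D3(BJ)/def2-SVP gave them, the barrier in free energy (harmonic, 1 atm) above the complex of the two partners in the gas phase is 8.4 kcal/mol at B3LYP-D3(BJ)/def2-SVP, 5.7 kcal/mol at PBE0-D3(BJ)/def2-SVP, 9.5 kcal/mol at ωB97X-D/def2-SVP, 9.9 kcal/mol at ωB97X-D/def2-TZVP and 9.8 kcal/mol at ωB97M-V/def2-TZVP. The blind forecast of 8.0 kcal/mol for the barrier in free energy (harmonic, 1 atm) above the complex of the two partners at ωB97M-V/def2-TZVP//B3LYP-D3(BJ)/def2-SVP in the gas phase came out 1.8 kcal/mol too low, which counts as a hit.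

The saddle point itself has a single imaginary frequency of 154i cm-1. The bond to silicon has C4-Si9 at 1.91 Å at the product end of the path, against C4-Si9 at 2.21 Å at the transition state. The forecast of 2.70 Å for C4-Si9 came out 0.49 Å too long. The new bond to H9 has C4-H9 at 1.11 Å at the product end of the path, against C4-H9 at 1.97 Å at the transition state. The forecast of 1.65 Å for C4-H9 came out 0.32 Å too short. The bond that breaks shows Si9-H9 at 1.49 Å at the reactant end of the path and Si9-H9 at 1.55 Å at the transition state. Motion along the imaginary mode is shared out as well: of the stretching of the three forming and breaking bonds in the imaginary mode, C4-H9 makes up 58%, and of the stretching of the three forming and breaking bonds in the imaginary mode, C4-Si9 makes up 40%.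

Turning to how far each bond has come, the charges are IAO charges and the bond orders are of Wiberg's kind, in the IAO basis, at B3LYP-D3(BJ)/def2-SVP. The optimised saddle point has C4-Si9 with a bond order of 0.43 at the transition state, C4-H9 with a bond order of 0.19 and Si9-H9 with a bond order of 0.72. C4-Si9 stands at 47% of its change in bond order, while C4-H9 stands at 20% of its change in bond order. For the bond that breaks, Si9-H9 stands at 24% of its change in bond order. At the transition state, C4-H9 is less advanced than C4-Si9. The blind forecast that C4-H9 would lead, with C4-Si9 hardly begun, does not hold. Partner A has given up 0.07 e of charge at the transition state, and partner B has taken up 0.07 e of charge at the transition state. The three bonds come with a synchronicity of 0.72 at the transition state. On average the three forming and breaking bonds stand at 30% of their change in bond order at the transition state. The blind forecast that the transition state would be early holds: the saddle point is early.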